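`COc1ccc([C:2]2=[CH:1][CH:4]=[CH:3][CH2:9][S:6]2)cc1>>COc1ccc([C:2](/[CH:1]=[CH:4]\[CH:3]=[CH2:9])=[S:6])cc1`

`COC(=O)[C:2]1=[CH:1][CH:4]=[CH:3][CH2:9][S:6]1>>COC(=O)[C:2](/[CH:1]=[CH:4]\[CH:3]=[CH2:9])=[S:6]`

Each of the two reactions drawn here, read from left to right, is a six-electron ring opening of a 2H-thiopyran, in which the bond from sulfur to the saturated ring carbon breaks, to an open-chain thiocarbonyl compound with a cis middle double bond.

One thing separates the two drawings: the group on C2. The 4-methoxyphenyl member carries an anisole-type aryl ring there, bonded through a ring carbon, and the methoxycarbonyl member carries a methyl ester, bonded through its carbonyl carbon. The rest of the two starting molecules is identical. Each is a six-membered ring of five carbons and one sulfur. Going round the ring, S6 is bonded to C2 and C9, C2 is double-bonded to C1, C1 is singly bonded to C4, C4 is double-bonded to C3, and C3 is singly bonded to C9, the saturated carbon with two hydrogens. In both reactions S6-C9 breaks and the ring opens, with no new bond between atoms that were apart. S6-C2 rises to a double bond, C1-C2 drops to a single bond, C4-C1 rises to a double bond, C3-C4 drops to a single bond, and C9-C3 rises to a double bond. The changed group sits on C2, which is bonded to S6, so it stands next to the breaking bond, one atom away from S6. Each product is an open chain with the group and a thiocarbonyl sulfur on C2, a cis double bond between C1 and C4, and a terminal methylene at C9.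

Every barrier below is computed at B3LYP-D3(BJ)/def2-SVP in the gas phase; either member's barrier starts from the reactant at its lowest located minimum; gaps of 1.0 kcal/mol or less are left uncalled; no structure is optimised anew for the other kind of energy: geometries and harmonic frequencies are those of B3LYP-D3(BJ)/def2-SVP; a free energy here means 298.15 K and an ideal gas at 1 atm for every molecule.

In electronic energy, the 4-methoxyphenyl member has a barrier of 25.8 kcal/mol and the methoxycarbonyl member one of 28.5 kcal/mol; between the two lies a gap of 2.7 kcal/mol, the 4-methoxyphenyl member being the lower.

The barriers in free energy are 24.4 kcal/mol for the 4-methoxyphenyl member and 26.8 kcal/mol for the methoxycarbonyl member; the gap is 2.4 kcal/mol, and the lower barrier is the 4-methoxyphenyl member's.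

With the change of the kind of energy the 4-methoxyphenyl member's barrier moves by -1.4 kcal/mol and the methoxycarbonyl member's by -1.7 kcal/mol; with its sign, as the methoxycarbonyl member's barrier less the 4-methoxyphenyl member's, the gap reads +2.7 kcal/mol and then +2.4 kcal/mol: a move of 0.3 kcal/mol.

For the 263 pairs counted in this class, which 242 reactions make up, a gap moves by 0.2 kcal/mol in the median where a barrier moves by 1.6 kcal/mol (sizes alone), and by 0.7 kcal/mol or less in eight pairs of ten; among the 160 pairs with a called gap in electronic energy the order is the same in free energy for 150, the other way round for none and too close to call for 10; this pair is among those counted.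

As for a further pair of this class, the gap in electronic energy stands for the gap in free energy, give or take 0.7 kcal/mol in eight cases of ten; the barriers themselves move at least twice as far: 1.6 kcal/mol in the median against 0.2 kcal/mol; the 0.7 kcal/mol comes from the spread of the gaps' moves and says nothing of the error of the harmonic treatment.

With 0.3 kcal/mol, the move of this pair's gap lies within the allowance of 0.7 kcal/mol; the pair's order holds: the 4-methoxyphenyl member has the lower barrier in electronic energy and in free energy.

How often such an estimate holds was counted on some computed cases of the class; for further cases it may hold less often.

Outside that comparison, on the same geometries, the more reliable ωB97M-V/def2-TZVP gives electronic barriers of 33.2 kcal/mol for the 4-methoxyphenyl member and 35.8 kcal/mol for the methoxycarbonyl member.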